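`C[n:6]1[n:3][n:2][c:7](-c2ccccc2-c2ccc(F)cc2)[n:4]1`

C7-N2 and N6-N3 are the two bonds that have to break in `C[n:6]1[n:3][n:2][c:7](-c2ccccc2-c2ccc(F)cc2)[n:4]1>>C[N-:6][N+:4]#[C:7]c1ccccc1-c1ccc(F)cc1.[N:3]#[N:2]`. The step drawn here, read from left to right, is a loss of dinitrogen from a 2-substituted tetrazole to a nitrile imine. The reactant, `C[n:6]1[n:3][n:2][c:7](-c2ccccc2-c2ccc(F)cc2)[n:4]1`, is built on a five-membered ring of four nitrogens and one carbon. Within that ring, C7 is bonded to N2 and N4, N6 is bonded to N3 and N4, and N3 is bonded to N2, which places the N3-N2 unit between C7 and N6. The ring carbon C7 carries a benzene ring, and N6 carries a methyl group. That benzene ring bears, on the carbon ortho to its link with C7, a second benzene ring, and this second ring has a fluorine para to the link between the two. N2, N3 and N4 carry no substituent, and the reactant is drawn with no formal charge. The product side holds two molecules, and no bond on it joins a new pair of atoms. One is `C[N-:6][N+:4]#[C:7]c1ccccc1-c1ccc(F)cc1`, an open chain in which the methyl group sits on N6, N6 is bonded to N4, N4 is bonded to C7, and C7 bears the aryl group. C7-N4 is drawn there as a triple bond, with a formal positive charge on N4 and a formal negative charge on N6. The other is dinitrogen, `[N:3]#[N:2]`, made of the former ring atoms N3 and N2, with N3-N2 drawn as a triple bond. Each reaction energy is taken between the separate, relaxed molecules of the two sides; only the level of the energy changes: the geometries are those of B3LYP-D3(BJ)/def2-SVP; the comparison is of electronic energies in the gas phase. This step's reaction energy is 24.2 kcal/mol at B3LYP-D3(BJ)/def2-SVP and 17.2 kcal/mol at B3LYP-D3(BJ)/def2-TZVP, a shift of -7.0 kcal/mol. Among the 274 steps counted for this class, the median shift is -7.1 kcal/mol, with eight of ten between -7.6 kcal/mol and -6.4 kcal/mol; this step, one of those counted, lies inside that span. For a further step in this class, take 7.1 kcal/mol off the value at B3LYP-D3(BJ)/def2-SVP, and the result estimates its reaction energy at B3LYP-D3(BJ)/def2-TZVP; the margin is 0.7 kcal/mol (how far the span above reaches from its median); that margin is on the change of level alone. Worked on this step, 24.2 kcal/mol less 7.1 kcal/mol makes 17.1 kcal/mol, against 17.2 kcal/mol at B3LYP-D3(BJ)/def2-TZVP, 0.1 kcal/mol away, inside the margin.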